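A forecaster handed this step sees the structures, the list of changing bonds, the level and the medium, and it sees no number of the calculation. The drawn reaction is `O=[S:7]1(=O)[CH2:9][C:4](OC(F)(F)F)=[C:2](C(F)(F)F)[CH2:5]1>>O=[S:7]=O.FC(F)(F)O[C:4](=[CH2:9])[C:2](C(F)(F)F)=[CH2:5]`. As drawn, from left to right, this step is a cheletropic loss of sulfur dioxide from a 3-sulfolene to a diene. The ring of the reactant has five atoms: S7, C9, C4, C2 and C5. S7 carries two oxygen atoms and is joined to the two methylene carbons C9 and C5, while C4 and C2 share the ring double bond. C4 bears the trifluoromethoxy group and C2 bears the trifluoromethyl group. C9-S7 and C5-S7 break, sulfur dioxide leaves, C9-C4 and C2-C5 rise to double bonds, and C4-C2 drops to a single bond.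

From these structures the forecaster reasoned that the barrier would reflect the cost of stretching two carbon-sulfur bonds at once while the pi system of the diene was still unformed. The forecaster judged that the two substituents would pull some electron density out of the ring pi bond and would do little to assist the step. It expected some relief on opening the ring with two such groups on adjacent carbons, and so a barrier somewhat below that of the unsubstituted parent. The two breaking bonds were thought to be equivalent only to a first approximation. C9-S7 should stretch a little further than C5-S7, since the methylene end developing at C9 should gain conjugative stabilisation from the oxygen lone pair. The forecaster concluded that the transition state would be central.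

Geometry comes first in the calculation. The optimised ring has a C9-S7 distance of 1.84 Å at the reactant end of the path and a C5-S7 distance of 1.84 Å. Next comes a C9-S7 distance of 2.29 Å at the transition state; the forecast of 2.40 Å for C9-S7 is 0.11 Å longer than the calculated value and counts as a hit. For the other breaking bond the saddle-point structure shows a C5-S7 distance of 2.35 Å, and the forecast of 2.32 Å for C5-S7 is 0.03 Å shorter than the calculated value and counts as a hit. C5-S7 at the transition state, 2.35 Å, is longer than C9-S7, 2.29 Å. The forecaster's guess that C9-S7 would stretch a little further than C5-S7 therefore does not hold.

Distances alone leave open how much bonding remains, and bond orders speak to that. By bond order is meant the Wiberg bond order in the IAO basis, by charge the IAO charge, at B3LYP-D3(BJ)/def2-SVP. The bond order of C9-S7 at the transition state, 0.35, and that of C5-S7, 0.33, are about the same. The three carbon-carbon bonds of the frame carry a C9-C4 bond order of 1.36 at the transition state, a C2-C5 bond order of 1.39 and a C4-C2 bond order of 1.39. C9-S7 has covered 52% of the way to its product bond order, and C5-S7 has covered 57% of the way to its product bond order. The two breaking bonds have made 55% of their change in bond order on average, with a synchronicity of 0.96 at the transition state. Concerning the character of the saddle point, the blind forecast that the transition state would be central holds: the transition state is central. At the transition state, C5-S7 and C9-S7 are about equally far along, and along the path the bonds change in one stage.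

Charge moves as well. The path takes sulfur from 1.93 e on S7 at the reactant end of the path to 1.54 e on S7 at the transition state. The methylene carbon beside the trifluoromethoxy-bearing centre goes from -0.47 e on C9 at the reactant end of the path to -0.36 e on C9 at the transition state, and its counterpart goes from -0.44 e on C5 at the reactant end of the path to -0.31 e on C5 at the transition state.

The energies remain. For these, energies are given in electronic energy at ωB97M-V/def2-TZVP//B3LYP-D3(BJ)/def2-SVP in the gas phase, unless something else is named, and a barrier is counted from the minimum at the reactant end of the path. The step carries a reaction energy in electronic energy between the minima at the two ends of the path at ωB97M-V/def2-TZVP//B3LYP-D3(BJ)/def2-SVP in the gas phase that comes to 10.9 kcal/mol. On the question of the medium, going from the gas phase to the SMD (solvation model based on density) continuum model of acetonitrile at B3LYP-D3(BJ)/def2-SVP, in electronic energy, raises the barrier, counted from the reactant at its lowest located minimum, by 1.1 kcal/mol. Going from the gas phase to the SMD (solvation model based on density) continuum model of toluene at B3LYP-D3(BJ)/def2-SVP, in electronic energy, moves the barrier, counted from the reactant at its lowest located minimum, by 0.8 kcal/mol, which counts as about the same. How high, then, is the barrier? On the geometries optimised at B3LYP-D3(BJ)/def2-SVP, the saddle point's and those of the minima on both sides, the barrier in electronic energy above the minimum at the reactant end of the path in the gas phase comes to 19.6 kcal/mol at B3LYP-D3(BJ)/def2-SVP, 29.5 kcal/mol at ωB97X-D/6-311+G(d,p), 28.4 kcal/mol at ωB97X-D/def2-SVP, 34.2 kcal/mol at ωB97X-D/def2-TZVP and 33.2 kcal/mol at ωB97M-V/def2-TZVP. The blind forecast of 34.0 kcal/mol for the barrier in electronic energy above the minimum at the reactant end of the path at ωB97M-V/def2-TZVP//B3LYP-D3(BJ)/def2-SVP in the gas phase lies 0.8 kcal/mol over the calculated value and counts as a hit.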